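Student: For `CC(=O)N[CH:3]=[CH2:2].Clc1ccc([C:4](=[O:1])[O:10][OH:6])cc1>>CC(=O)N[C@H:3]1[CH2:2][O:6]1.Clc1ccc([C:4]([OH:1])=[O:10])cc1`, how high is the barrier, and what does the top of the path look like?

Tutor: Let us begin with the forecaster, who saw only these structures. The first thing the forecaster pictured was O6 passing to C2 and C3, with O6-O10 breaking and H6 moving across to O1. As drawn, from left to right, this step is an epoxidation of an alkene by a peracid (the Prilezhaev reaction). To keep the two molecules apart by name, partner A is `[CH2:2]=[CH:3]NC(C)=O`, which bears C2 and C3, and partner B is `[O:1]=[C:4]([O:10][OH:6])c1ccc(Cl)cc1`, which bears O1, C4, O6, H6 and O10.

Read the drawing slowly before anything else. C3 carries the acetamido nitrogen, and C2 is the methylene end of the double bond. In the other molecule, O6 carries H6 and is bonded to O10, and O10 is bonded to the carbonyl carbon C4, which also bears O1. A chlorine stands on the ring, opposite C4. Comparing the two sides of the arrow, C2-O6, C3-O6 and H6-O1 form, while O6-H6 and O6-O10 break.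

Now the forecaster's chain of thought. The forecaster reasoned that the nitrogen lone pair would donate into the double bond. It reasoned that the peracid would act as an electrophilic oxygen donor, so this donation should lower the barrier. The forecaster judged that the chlorine should help a little more. The forecaster expected a strongly exothermic step, and it concluded that the transition state would be early. The forecaster assumed that the proton shift would lag behind the oxygen transfer. O6-H6 was expected to be only slightly stretched, and H6-O1 should be a strong contact short of a covalent bond. The barrier from the complex of the two partners was expected to be somewhat below that of a simple alkene.

Now to the calculation. The saddle point carries a single imaginary frequency of 441i cm-1. The path runs in two stages through a single transition state, with no minimum between them.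

Take the proton first, since two lengths were guessed there. The optimised structure has O6-H6 at 0.99 Å at the reactant end of the path and O6-H6 at 0.99 Å at the transition state. The forecast of 1.02 Å for O6-H6 came out 0.03 Å too long, which counts as a hit.

On the receiving side, the computed path has H6-O1 at 0.99 Å at the product end of the path and H6-O1 at 1.68 Å at the transition state. The forecast of 1.62 Å for H6-O1 came out 0.06 Å too short, which counts as a hit.

Next, look at the heavy atoms around O6. The link to O10 starts from O6-O10 at 1.42 Å at the reactant end of the path and reaches O6-O10 at 1.80 Å at the transition state. Toward the alkene, C3-O6 at the transition state, 2.35 Å, is longer than C2-O6, 2.06 Å.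

How far has each bond come at the top? A word on the yardstick: bond orders are Wiberg bond orders in the IAO basis and charges are IAO charges, at B3LYP-D3(BJ)/def2-SVP. On the oxygen-transfer side, O6-O10 stands at 45% of its change in bond order at the transition state, and C2-O6 stands at 35% of its change in bond order. At the second alkene carbon and at the receiving oxygen, C3-O6 stands at 15% of its change in bond order, and H6-O1 stands at 12% of its change in bond order. For the bond that H6 still keeps to O6, O6-H6 stands at 6% of its change in bond order. Across the whole set, the several forming and breaking bonds have made 23% of their change in bond order on average. The blind forecast that the transition state would be early holds: the saddle point is early.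

As for the sequence, along the path C3-O6 lags behind C2-O6, and along the path H6-O1 and O6-H6 change together. Between the two molecules, partner A has given up 0.35 e of charge at the transition state, and partner B has taken up 0.35 e of charge at the transition state.

That leaves the cost, and here one convention applies: unless the sentence names something else, read every energy as free energy (harmonic, 1 atm) at ωB97M-V/def2-TZVP on geometries from B3LYP-D3(BJ)/def2-SVP in the gas phase and every barrier as measured from the complex of the two partners. The step as a whole comes with a reaction energy of -48.0 kcal/mol at ωB97M-V/def2-TZVP//B3LYP-D3(BJ)/def2-SVP in the gas phase, in free energy (harmonic, 1 atm), between the minima at the two ends of the path. For the reshaping of the two molecules, the electronic distortion energy of partner A at B3LYP-D3(BJ)/def2-SVP in the gas phase, 3.0 kcal/mol, is smaller than that of partner B, 24.8 kcal/mol. Against that stands an electronic interaction energy of -19.7 kcal/mol between the two distorted partners at the transition state at B3LYP-D3(BJ)/def2-SVP in the gas phase. One figure for the climb is a barrier of 8.0 kcal/mol at B3LYP-D3(BJ)/def2-SVP in the gas phase, in electronic energy, above the separated molecules. The figure you asked about is a barrier of 28.1 kcal/mol at ωB97M-V/def2-TZVP//B3LYP-D3(BJ)/def2-SVP in the gas phase, in free energy (harmonic, 1 atm), above the complex of the two partners. The blind forecast of 14.0 kcal/mol for the barrier in free energy (harmonic, 1 atm) above the complex of the two partners at ωB97M-V/def2-TZVP//B3LYP-D3(BJ)/def2-SVP in the gas phase came out 14.1 kcal/mol too low.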